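How high is the barrier for moving the hydrogen along this difluoromethyl triene, and what does the transition state look like?

Start with what the forecaster could see and what it could not: it had the drawn structures and the bonds that change, and it had no number from the calculation. The reaction as drawn is `FC(F)[C:4](=[CH:2]/[CH:7]=[CH2:6])/[CH:8]=[CH:5]\[CH3:11]>>FC(F)[C:4](/[CH:2]=[CH:7]\[CH3:6])=[CH:8]/[CH:5]=[CH2:11]`. The step drawn here, read from left to right, is a [1,7]-sigmatropic hydrogen shift. The chain runs from C11 through C5, C8, C4, C2 and C7 to C6. H11 starts on the methyl carbon C11 and ends on C6, and the difluoromethyl group stays on C4. So H11-C11 breaks and H11-C6 forms. C11-C5, C8-C4 and C2-C7 rise to double bonds, while C5-C8, C4-C2 and C7-C6 drop to single bonds. Stripped of labels, each side is the same molecule, `C=C/C=C(\C=C/C)C(F)F`.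

The forecaster reasoned that the chain must coil into a helix for the hydrogen to bridge C11 and C6. It thought the cis bonds of the reactant would make that shape available. It judged that the difluoromethyl group would have a small effect on the barrier, since it stands on neither end of the chain. The forecaster inferred a figure for the barrier from this. The forecaster reasoned that the two ends of the step would be equal in energy, and it concluded that the transition state should be symmetric. It expected H11-C11 and H11-C6 to have one common length, and it guessed a figure for that length. The transition state should then be central.

Now to the calculation. What follows is electronic energy at ωB97M-V/def2-TZVP on geometries from B3LYP-D3(BJ)/def2-SVP in the gas phase wherever nothing else is named, with each barrier counted from the reactant at its lowest located minimum. Between the two sides the calculation finds a reaction energy in electronic energy between the separate, relaxed molecules of the two sides at ωB97M-V/def2-TZVP//B3LYP-D3(BJ)/def2-SVP in the gas phase that comes to 0.0 kcal/mol. For the climb itself it gives a barrier in electronic energy above the reactant at its lowest located minimum at ωB97M-V/def2-TZVP//B3LYP-D3(BJ)/def2-SVP in the gas phase that comes to 28.5 kcal/mol. The blind forecast of 22.0 kcal/mol for the barrier in electronic energy above the reactant at its lowest located minimum at ωB97M-V/def2-TZVP//B3LYP-D3(BJ)/def2-SVP in the gas phase came out 6.5 kcal/mol too low.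

The saddle point has a single imaginary frequency of 1440i cm-1, and the path has a single stage. Take the breaking bond, with H11-C11 at 1.11 Å at the reactant end of the path. The saddle point then shows H11-C11 at 1.36 Å at the transition state. The forecast of 1.42 Å for H11-C11 came out 0.06 Å too long, which counts as a hit. The optimised structure carries H11-C6 at 1.38 Å. The forecast of 1.42 Å for H11-C6 came out 0.04 Å too long, which counts as a hit. The forming bond ends with H11-C6 at 1.11 Å at the product end of the path. H11-C6 at the transition state, 1.38 Å, and H11-C11, 1.36 Å, are about the same.

How is the electron density shared out, and how far have the bonds come? By bond order is meant the Wiberg bond order in the IAO basis, by charge the IAO charge, at B3LYP-D3(BJ)/def2-SVP. The migrating hydrogen shows a charge of 0.14 e on H11 at the reactant end of the path beside a charge of 0.16 e on H11 at the transition state. The departing carbon shows a charge of -0.39 e on C11 at the reactant end of the path beside a charge of -0.33 e on C11 at the transition state. The receiving carbon shows a charge of -0.27 e on C6 at the reactant end of the path beside a charge of -0.32 e on C6 at the transition state.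

The two bonds to the hydrogen stand with H11-C11 with a bond order of 0.47 and H11-C6 with a bond order of 0.44. Along the chain, the bonds that become double have C11-C5 with a bond order of 1.36, C8-C4 with a bond order of 1.39 and C2-C7 with a bond order of 1.46. Those that become single have C5-C8 with a bond order of 1.45, C4-C2 with a bond order of 1.37 and C7-C6 with a bond order of 1.37.

In terms of progress, H11-C11 has made 50% of its change in bond order, and H11-C6 has made 47% of its change in bond order. On average the two forming and breaking bonds stand at 49% of their change in bond order, with a synchronicity of 0.96 at the transition state. H11-C11 and H11-C6 are about equally far along at the transition state. In the motion across the saddle, H11-C11 makes up 49% of the stretching of the two forming and breaking bonds in the imaginary mode, and H11-C6 makes up 51% of the stretching of the two forming and breaking bonds in the imaginary mode. The blind forecast that the transition state would be central holds: this is a central transition state.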